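In `CCC(=O)C[S:9][O:4][CH2:1][C:8]#[CH:6]>>CCC(=O)C[S@:9]([CH:6]=[C:8]=[CH2:1])=[O:4]`, the bond C6-S9 has to be made and the bond C1-O4 has to be broken: what does the step do at each reacting atom? The step drawn here, read from left to right, is a [2,3]-sigmatropic rearrangement of a propargylic sulfenate to an allenyl sulfoxide.

The reactant `[CH:6]#[C:8][CH2:1][O:4][S:9]CC(=O)CC` is an open chain in which S9 is bonded to O4, and O4 is bonded to the methylene carbon C1. From C1 the chain runs to C8, and C8 carries a triple bond to C6, the terminal carbon, which bears one hydrogen. On its other side S9 is bonded to a methylene carbon next to a ketone carbonyl, and an ethyl group stands on the far side of that carbonyl carbon. S9 and O4 each have two neighbours as drawn. The reacting atoms are S9, O4, C1, C8 and C6, and at the saddle point they form a ring of five atoms.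

C6-S9 forms, and the terminal carbon becomes the third carbon or oxygen neighbour of the sulfur. C1-O4 breaks, and O4 is left bonded to S9 alone. O4-S9 rises to a double bond. C8-C1 rises to a double bond, and C6-C8, a triple bond in the reactant, is a double bond in the product. The product `[CH2:1]=[C:8]=[CH:6][S@:9](=[O:4])CC(=O)CC` is therefore new in two places: an allene unit, with C8 doubly bonded to both C1 and C6, and a sulfur drawn with one defined configuration at S9. C1 now bears two hydrogens and no oxygen, and C6 bears one hydrogen and S9. The ketone, its ethyl group and the methylene carbon on S9 are drawn alike on both sides.

Counted from the reactant at its lowest located minimum; in this class one molecule passes through the saddle point; all at B3LYP-D3(BJ)/def2-SVP in the gas phase, the geometries and harmonic frequencies too. The energy that vibrations keep at absolute zero, the zero-point energy, differs between starting point and saddle point: that difference is added. In electronic energy 22.9 kcal/mol, with zero-point energy 21.3 kcal/mol: this reaction's correction comes to -1.6 kcal/mol. In the 66 reactions counted for this class the median correction is -1.5 kcal/mol, four in five from -1.8 kcal/mol to -1.3 kcal/mol. Among these reactions a correction of -1.5 kcal/mol brought the electronic barrier to the one with zero-point energy, within a margin of 0.3 kcal/mol, in at least four cases in five. For this reaction the median correction gives 21.4 kcal/mol, the computed barrier 21.3 kcal/mol: a gap of 0.1 kcal/mol, inside the margin.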